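On seeing the structures, the forecaster thought of a shift of the cyano group from one terminus of a three-atom unit to the other. The labelled reaction is `C[CH:6]([C:1]#N)/[C:5](O)=[N:2]/N>>C/[CH:6]=[C:5](/O)[N:2](N)[C:1]#N`. In the reactant `C[CH:6]([C:1]#N)/[C:5](O)=[N:2]/N` the cyano carbon C1 is bonded to C6, which also bears a methyl group. C5 carries the hydroxyl group and is drawn with a double bond to N2, and N2 carries the amino group. In the product `C/[CH:6]=[C:5](/O)[N:2](N)[C:1]#N` C1 is bonded to N2. Between the two pictures C6-C1 breaks and N2-C1 forms, C6-C5 rises to a double bond, and C5-N2 drops to a single bond. No bond to hydrogen changes. The reacting atoms C1, C6, C5 and N2 form a ring of four atoms at the transition state.

The forecaster reasoned that the cyano carbon would have to bridge both termini at once, and it reasoned that both partial bonds should then be long. It thought that the cyano carbon could take up electron density from both ends. The forecaster argued that the hydroxyl and amino groups should stabilise the charge building at C6 and at the bridging carbon. The forecaster judged that the four-centre arrangement and the reorganisation of bonding would nonetheless cost energy, and its value for the barrier should be understood as a balance of these two considerations. The forecaster assumed that the bonds lost and the bonds made would roughly balance, so that the step should be close to thermoneutral. The forecaster concluded that the transition state should therefore be central, with both changing bonds expected to be partly made and partly unmade to a like degree.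

The geometry comes first. At the saddle point the calculation gives lengths of 1.47 Å for N2-C1 and 1.97 Å for C6-C1 at the transition state. A convention is needed for what follows: by bond order is meant the Wiberg bond order in the IAO basis, by charge the IAO charge, at B3LYP-D3(BJ)/def2-SVP on the data set's geometries. For the two bonds to the cyano carbon the calculation gives N2-C1 with a bond order of 0.88 at the transition state and C6-C1 with a bond order of 0.45. For the backbone it gives C6-C5 with a bond order of 1.15 and C5-N2 with a bond order of 1.36. On the share of change in each: N2-C1 has made 74% of its change in bond order, and C6-C1 has made 57% of its change in bond order. As a single figure, on average the two forming and breaking bonds stand at 65% of their change in bond order. The charges the calculation gives are 0.12 e on C1, -0.28 e on C6 and -0.06 e on N2.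

The energies need their own convention: unless something else is named, an energy here is an electronic energy at B3LYP-D3/TZVP in the gas phase, and a barrier is counted from the reactant as the data set optimised it on its own. The energies are the RGD1 data set's own, at B3LYP-D3/TZVP; the set assigned the saddle point to this reaction with a trained classifier and reports no path followed from it at a DFT level; bond orders and charges are ours, at B3LYP-D3(BJ)/def2-SVP on the data set's geometries. For the forward direction the calculation gives a barrier in electronic energy at B3LYP-D3/TZVP in the gas phase (above the reactant as the data set optimised it on its own) that comes to 66.6 kcal/mol. Between the two sides it gives a reaction energy of 22.6 kcal/mol in electronic energy at B3LYP-D3/TZVP in the gas phase (between the molecules of the two sides, each as the data set optimised it on its own). At this level the calculation puts the step further uphill than the forecaster's guess of close to thermoneutral. For the way back it gives a reverse barrier in electronic energy at B3LYP-D3/TZVP in the gas phase (above the product as the data set optimised it on its own) that comes to 44.0 kcal/mol.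

The verdicts can now be set down item by item. On the barrier: the blind forecast of 40.0 kcal/mol for the barrier in electronic energy at B3LYP-D3/TZVP in the gas phase (above the reactant as the data set optimised it on its own) was 26.6 kcal/mol too low. On the forming bond: the blind forecast of 2.00 Å for N2-C1 at the transition state was 0.53 Å too long. On the breaking bond: the forecast of 2.10 Å for C6-C1 was 0.13 Å too long, which counts as a hit. On the position of the transition state: the blind forecast that the transition state would be central does not hold: the saddle point is late.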